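Two bonds have to form and one has to break in `CC(C)C[C:7]#[CH:6].C[B:2](C)[Cl:4]>>CC(C)C/[C:7](=[CH:6]/[B:2](C)C)[Cl:4]`: C6-B2 and C7-Cl4 are the new bonds, and B2-Cl4 is lost. C6-C7 drops to a double bond. C6 is the terminal carbon and keeps its hydrogen, and C7 carries the isobutyl chain. B2 keeps its two methyl groups and ends up on C6; Cl4 passes from B2 to C7.

As drawn, from left to right, this step is a haloboration of an alkyne, boron and the halogen adding to one side over four centres.

The saddle point and the minima on both sides were optimised at B3LYP-D3(BJ)/def2-SVP, and every other level below is a single point on those geometries. How high is the barrier at that level? How far does the number differ at the others, and what becomes of the reaction energy?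

Start with the level of the geometry. Unless the sentence names something else, read every energy as electronic energy at B3LYP-D3(BJ)/def2-SVP in the gas phase and every barrier as measured from the separated molecules. The calculation gives a barrier that comes to 11.7 kcal/mol in electronic energy above the separated molecules at B3LYP-D3(BJ)/def2-SVP in the gas phase. The step as a whole carries a reaction energy of -16.6 kcal/mol in electronic energy between the separate, relaxed molecules of the two sides at B3LYP-D3(BJ)/def2-SVP in the gas phase.

The next question: what does B3LYP/def2-SVP give, with the basis set kept and the dispersion term gone? On those geometries it has a barrier that comes to 18.6 kcal/mol in electronic energy above the separated molecules at B3LYP/def2-SVP//B3LYP-D3(BJ)/def2-SVP in the gas phase. It assigns the step a reaction energy of -10.1 kcal/mol in electronic energy between the separate, relaxed molecules of the two sides at B3LYP/def2-SVP//B3LYP-D3(BJ)/def2-SVP in the gas phase. At B3LYP-D3(BJ)/def2-SVP, in electronic energy, the D3(BJ) dispersion term lowers the barrier, counted from the separated molecules, by 6.9 kcal/mol.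

And with the dispersion term kept and the basis set changed, at B3LYP-D3(BJ)/6-31G(d)? On the same geometries it brings a barrier that comes to 10.2 kcal/mol in electronic energy above the separated molecules at B3LYP-D3(BJ)/6-31G(d)//B3LYP-D3(BJ)/def2-SVP in the gas phase. For the step it has a reaction energy of -17.4 kcal/mol in electronic energy between the separate, relaxed molecules of the two sides at B3LYP-D3(BJ)/6-31G(d)//B3LYP-D3(BJ)/def2-SVP in the gas phase. In electronic energy in the gas phase, the change from B3LYP-D3(BJ)/def2-SVP to B3LYP-D3(BJ)/6-31G(d)//B3LYP-D3(BJ)/def2-SVP lowers the barrier, counted from the separated molecules, by 1.5 kcal/mol.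

What stands when both changes are made, at B3LYP/6-31G(d)? On those geometries it carries a barrier that comes to 17.1 kcal/mol in electronic energy above the separated molecules at B3LYP/6-31G(d)//B3LYP-D3(BJ)/def2-SVP in the gas phase. The step comes with a reaction energy of -10.8 kcal/mol in electronic energy between the separate, relaxed molecules of the two sides at B3LYP/6-31G(d)//B3LYP-D3(BJ)/def2-SVP in the gas phase. In electronic energy in the gas phase, the change from B3LYP-D3(BJ)/def2-SVP to B3LYP/6-31G(d)//B3LYP-D3(BJ)/def2-SVP raises the barrier, counted from the separated molecules, by 5.4 kcal/mol.

Two further levels differ from the geometry's own in functional and in basis set. What does PBE0-D3(BJ)/def2-TZVP give? On the same geometries it has a barrier that comes to 11.2 kcal/mol in electronic energy above the separated molecules at PBE0-D3(BJ)/def2-TZVP//B3LYP-D3(BJ)/def2-SVP in the gas phase. The step receives a reaction energy of -17.3 kcal/mol in electronic energy between the separate, relaxed molecules of the two sides at PBE0-D3(BJ)/def2-TZVP//B3LYP-D3(BJ)/def2-SVP in the gas phase. In electronic energy in the gas phase, the change from B3LYP-D3(BJ)/def2-SVP to PBE0-D3(BJ)/def2-TZVP//B3LYP-D3(BJ)/def2-SVP moves the barrier, counted from the separated molecules, by 0.5 kcal/mol: the two values count as about the same.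

And the last one, ωB97X-D/def2-TZVP? There the calculation finds a barrier that comes to 16.9 kcal/mol in electronic energy above the separated molecules at ωB97X-D/def2-TZVP//B3LYP-D3(BJ)/def2-SVP in the gas phase. For the step it holds a reaction energy of -13.4 kcal/mol in electronic energy between the separate, relaxed molecules of the two sides at ωB97X-D/def2-TZVP//B3LYP-D3(BJ)/def2-SVP in the gas phase. In electronic energy in the gas phase, the change from B3LYP-D3(BJ)/def2-SVP to ωB97X-D/def2-TZVP//B3LYP-D3(BJ)/def2-SVP raises the barrier, counted from the separated molecules, by 5.2 kcal/mol.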